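We start with what stands on the board: `CC[N:1]=[N+:9]=[N-:2]` and `C[C:4]#[C:5]c1ccco1`. On the azide, N1 carries an ethyl group, N9 is the central nitrogen with the formal positive charge, and N2 is the terminal nitrogen with the formal negative charge. On the alkyne, C4 carries a methyl group and C5 carries a furan ring, joined through the ring carbon next to the oxygen. The whole step reads `CC[N:1]=[N+:9]=[N-:2].C[C:4]#[C:5]c1ccco1>>CC[n:1]1[n:9][n:2][c:4](C)[c:5]1-c1ccco1`. As drawn, from left to right, this step is a 1,3-dipolar cycloaddition of an azide to an alkyne. Two new bonds form, N1-C5 and N2-C4, and the product has a ring of five atoms: N1, N9, N2, C4 and C5.

Between the two ends lies a saddle point. How high is it? Which kind of energy do we quote, and from which starting point do we count?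

We settle a convention to begin with: what follows is electronic energy at ωB97M-V/def2-TZVP on geometries from B3LYP-D3(BJ)/def2-SVP in the gas phase, with each barrier counted from the separated molecules, wherever nothing else is named. The opening entry on our board is a barrier that comes to 19.6 kcal/mol above the separated molecules, in electronic energy at ωB97M-V/def2-TZVP//B3LYP-D3(BJ)/def2-SVP in the gas phase.

Now we go through the kinds of energy one at a time. Zero-point energy is the vibrational energy that a molecule retains even in its lowest vibrational level. With that term included, we write down a barrier that comes to 20.4 kcal/mol above the separated molecules, in electronic energy with zero-point energy at ωB97M-V/def2-TZVP//B3LYP-D3(BJ)/def2-SVP in the gas phase. Enthalpy brings us to a barrier that comes to 19.9 kcal/mol above the separated molecules, in enthalpy at ωB97M-V/def2-TZVP//B3LYP-D3(BJ)/def2-SVP in the gas phase. Turning to free energy, we reach a barrier that comes to 33.4 kcal/mol above the separated molecules, in free energy (harmonic, 1 atm) at ωB97M-V/def2-TZVP//B3LYP-D3(BJ)/def2-SVP in the gas phase. The low modes get their own treatment next, and we note a barrier that comes to 33.8 kcal/mol above the separated molecules, in free energy (low modes after Grimme, 1 atm) at ωB97M-V/def2-TZVP//B3LYP-D3(BJ)/def2-SVP in the gas phase. The standard state is the final change in this series, and it takes us to a barrier that comes to 31.9 kcal/mol above the separated molecules, in free energy (low modes after Grimme, 1 M) at ωB97M-V/def2-TZVP//B3LYP-D3(BJ)/def2-SVP in the gas phase.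

So far every count starts at the separated molecules. The two partners also form a complex, and that minimum at the reactant end of the path is a starting point of its own. Counted from there, the calculation gives a barrier that comes to 24.1 kcal/mol above the complex of the two partners, in electronic energy at ωB97M-V/def2-TZVP//B3LYP-D3(BJ)/def2-SVP in the gas phase. The free energy with its low modes treated after Grimme comes out as a barrier that comes to 25.8 kcal/mol above the complex of the two partners, in free energy (low modes after Grimme, 1 M) at ωB97M-V/def2-TZVP//B3LYP-D3(BJ)/def2-SVP in the gas phase.

How far apart do those two zeros lie at the level of the geometries? Counted from the complex of the two partners the barrier in electronic energy at B3LYP-D3(BJ)/def2-SVP in the gas phase is 6.7 kcal/mol higher than counted from the separated molecules. Keep basis-set superposition in mind: with a double-zeta basis, partners that sit close use each other's basis functions, so the complex and the saddle point both come out a few kcal/mol too low relative to the separated molecules.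

Where does the step lead? We find a reaction energy that comes to -68.0 kcal/mol between the minima at the two ends of the path, in electronic energy at B3LYP-D3(BJ)/def2-SVP in the gas phase. We reach a reaction energy that comes to -70.3 kcal/mol between the minima at the two ends of the path, in electronic energy at ωB97M-V/def2-TZVP//B3LYP-D3(BJ)/def2-SVP in the gas phase.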